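`FC(F)(F)O[c:7]1nc[cH:6][n:9][n:8]1.CC(C)(OC(F)(F)F)[C:1]#[CH:5]`

A trifluoromethoxy group sits on C7 of the triazine, and a carbon bearing two methyl groups and a second trifluoromethoxy group sits on C1 of the alkyne: `FC(F)(F)O[c:7]1nc[cH:6][n:9][n:8]1.CC(C)(OC(F)(F)F)[C:1]#[CH:5]>>CC(C)(OC(F)(F)F)[c:1]1[cH:6]cn[c:7](OC(F)(F)F)[cH:5]1.[N:9]#[N:8]`. As drawn, from left to right, this step is a Diels-Alder reaction of a triazine or pyridazine with an alkyne in which dinitrogen leaves in the same kinetic step. From the saddle point the path followed at this level leads down to the aromatic ring and dinitrogen and passes the bicyclic adduct's geometry without stopping at a minimum. The triazine `FC(F)(F)O[c:7]1nc[cH:6][n:9][n:8]1` has a six-membered ring of three nitrogen and three carbon atoms. C7 is bonded to N8 and to the unlabelled ring nitrogen; C6 bears a hydrogen and is bonded to N9 and to the unlabelled ring carbon. N8 and N9 are neighbours, and they stand between C7 and C6 on one side of the ring. The alkyne `[CH:5]#[C:1]C(C)(C)OC(F)(F)F` is terminal: C5 bears a hydrogen and is triple-bonded to C1. Two bonds form, C7-C5 and C6-C1, and two break, C7-N8 and N9-C6. N8 and N9 leave the ring as dinitrogen, `N#N`. The product `CC(C)(OC(F)(F)F)[c:1]1[cH:6]cn[c:7](OC(F)(F)F)[cH:5]1` has a new six-membered ring of five carbons and one nitrogen, in which C5, bearing a hydrogen, stands between C7 and C1. C1, bearing the carbon with the two methyl groups, is bonded to C6, which bears a hydrogen, and C7 bears the trifluoromethoxy group of the triazine. Both barriers are electronic energies in the gas phase, counted from the separated molecules, on geometries from B3LYP-D3(BJ)/def2-SVP. At B3LYP/def2-SVP this step's barrier is 27.4 kcal/mol, at B3LYP-D3(BJ)/def2-SVP 16.2 kcal/mol: a move by -11.2 kcal/mol. In its class 296 steps are computed alike, median move -10.0 kcal/mol; eight of ten are found in the span from -11.9 kcal/mol to -8.5 kcal/mol: this step lies inside that span. Take what B3LYP/def2-SVP gives for the barrier of a next step computed alike, add the class's median, and the result estimates the B3LYP-D3(BJ)/def2-SVP barrier within an allowance of 1.9 kcal/mol: for eight of ten or more of the counted steps the allowance was enough. With no median added, this step's two barriers, 27.4 kcal/mol and 16.2 kcal/mol, are 11.2 kcal/mol apart; the median puts the sum at 17.4 kcal/mol, a distance of 1.2 kcal/mol: within the allowance. This step is itself among the 296 steps counted.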